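In `CC(C)[CH-:5][N+:6](C)(C)[CH2:1][CH3:4]>>[CH2:4]=[CH2:1].CC(C)[CH2:5][N:6](C)C`, the ylide carbon C5 bears a formal negative charge, one hydrogen and an isopropyl group, and it is bonded to N6, which bears a formal positive charge, two methyl groups and an ethyl group whose carbons are C1 and C4. The step drawn here, read from left to right, is an alpha',beta elimination of a free ammonium ylide over five centres, the ylide carbon taking the beta hydrogen, giving an alkene and a tertiary amine. On the left stands one molecule, the overall neutral ammonium ylide `[CH3:4][CH2:1][N+:6](C)(C)[CH-:5]C(C)C`; C1 is the methylene carbon on N6, and C4 is the methyl end of the ethyl group, with H4 among its three hydrogens. On the right stand two molecules, ethene `[CH2:4]=[CH2:1]` and the amine `CC(C)[CH2:5][N:6](C)C`. The new bond is H4-C5. H4-C4 is lost, and C1-N6 breaks. C4-C1 rises to a double bond in ethene. In the amine, C5 carries two hydrogens and no formal charge, and N6 carries no formal charge either. Reaction energies are differences between the separate, relaxed molecules of the two sides; the two levels differ in how the energy is computed, not in the structures: the geometries are those of B3LYP-D3(BJ)/def2-SVP; electronic energies in the gas phase are used throughout. At B3LYP/def2-SVP this step's reaction energy is -49.0 kcal/mol; at B3LYP-D3(BJ)/def2-SVP it is -41.7 kcal/mol: a shift of +7.3 kcal/mol. For this class (34 counted steps), shifts run from +6.8 kcal/mol to +7.9 kcal/mol in eight cases of ten, with a median of +7.7 kcal/mol; this step, one of those counted, lies inside that span. As to a further step of the class, add 7.7 kcal/mol to the value at B3LYP/def2-SVP, and the result estimates that step's reaction energy at B3LYP-D3(BJ)/def2-SVP, usually to within 0.9 kcal/mol (how far that span reaches from its median); that margin is on the change of level alone. Worked on this step, -49.0 kcal/mol plus 7.7 kcal/mol makes -41.3 kcal/mol; the value computed at B3LYP-D3(BJ)/def2-SVP is -41.7 kcal/mol, a gap of 0.4 kcal/mol, inside the margin.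

How often such an estimate holds was counted on some computed cases of the class; for further cases it may hold less often.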